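`FC(F)[C:4]#[N+:1][S-:9].C[C:7](c1ncco1)=[O:5]`

Study notes, for later. The one position that varies here is the group on C4, and four groups are tried there: difluoromethyl, hydrogen, methyl and trifluoromethyl. Everything else stays put from member to member.

Written out for the difluoromethyl member, the step is `FC(F)[C:4]#[N+:1][S-:9].C[C:7](c1ncco1)=[O:5]>>C[C@@:7]1(c2ncco2)[S:9][N:1]=[C:4](C(F)F)[O:5]1`. One partner is `FC(F)[C:4]#[N+:1][S-:9]`, with C4, N1 and S9 in a row, N1 carrying the formal positive charge and S9 the formal negative one. The other partner is the ketone `C[C:7](c1ncco1)=[O:5]`. Its carbonyl carbon C7 bears a methyl group and a five-membered ring containing oxygen and nitrogen, attached through the ring carbon that stands between those two atoms. That methyl group on C7 stays in all four members, and it is a separate place from the one that varies.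

Two bonds form: C4-O5 and S9-C7. They join the partners at both ends, so a ring closes through C4, N1, S9, C7 and O5. O5-C7 drops to a single bond. C4-N1 is drawn triple on the left and double on the right. No bond is lost outright. As drawn, the product `C[C@]1(c2ncco2)OC(C(F)F)=NS1` has two five-membered rings, one of them brought in by the ketone and the other new.

The ketone is the same throughout, and only the first partner changes. Beside the difluoromethyl partner above stand `[CH:4]#[N+:1][S-:9]`, `C[C:4]#[N+:1][S-:9]` and `FC(F)(F)[C:4]#[N+:1][S-:9]`. The varied group sits directly on C4, and C4 is itself a reacting atom, the one that takes up the new bond to O5. S9, the other reacting end of this partner, is separated from C4 by N1. Grouping by what is drawn: the hydrogen member has a lone hydrogen on C4, and the other three have a carbon there. Among those three, that carbon bears no fluorine in the methyl member, two fluorines in the difluoromethyl member and three in the trifluoromethyl member.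

Open questions, then. How high is the barrier in each member? Does a carbon on C4 set a member apart from a hydrogen on C4? Does the number of fluorines on that carbon count for anything? And what else changes from member to member along with the barrier?

Energies come in here. Energies are given in electronic energy at ωB97M-V/def2-TZVP//B3LYP-D3(BJ)/def2-SVP in the gas phase, unless something else is named, and a barrier is counted from the separated molecules. In rising order of the barrier in electronic energy above the separated molecules at ωB97M-V/def2-TZVP//B3LYP-D3(BJ)/def2-SVP in the gas phase: the methyl member, 4.2 kcal/mol, and the difluoromethyl member, 4.4 kcal/mol, and the trifluoromethyl member, 4.7 kcal/mol, about the same; the hydrogen member, 7.1 kcal/mol. The four values span a range of 2.9 kcal/mol between the lowest and the highest value of the barrier in electronic energy above the separated molecules at ωB97M-V/def2-TZVP//B3LYP-D3(BJ)/def2-SVP in the gas phase in the series. Beside it stands a range of 2.5 kcal/mol between the lowest and the highest value of the barrier in electronic energy above the separated molecules at B3LYP-D3(BJ)/def2-SVP in the gas phase in the series.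

Now one quantity at a time, starting with the energy of the whole step, from the two separate partners to the closed ring. How much does each member release? In rising order of the reaction energy in electronic energy between the separate, relaxed molecules of the two sides at ωB97M-V/def2-TZVP//B3LYP-D3(BJ)/def2-SVP in the gas phase: the trifluoromethyl member, -44.4 kcal/mol; the difluoromethyl member, -43.3 kcal/mol; the hydrogen member, -38.7 kcal/mol; the methyl member, -37.5 kcal/mol.

Next, geometry at the saddle point. The partners have to approach at both ends, and the sulfur end is the one to look at here. How long is the S9-C7 contact in each member? In rising order of the length of S9-C7 at the transition state: the methyl member, 2.62 Å; the difluoromethyl member, 2.76 Å, and the hydrogen member, 2.76 Å, about the same; the trifluoromethyl member, 2.87 Å.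

How far has the step come by that point? The charges are IAO charges and the bond orders are of Wiberg's kind, in the IAO basis, at B3LYP-D3(BJ)/def2-SVP. For the position of the saddle point on the path, the transition state is early in all four members. Taking the two members with fluorine on the group, the two forming bonds have made 32% of their change in bond order on average at the transition state of the difluoromethyl member, while the two forming bonds have made 29% of their change in bond order on average at the transition state of the trifluoromethyl member. Then the two members without fluorine: the two forming bonds have made 31% of their change in bond order on average at the transition state of the hydrogen member, and the two forming bonds have made 34% of their change in bond order on average at the transition state of the methyl member.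

How evenly do the two new bonds share that change? In rising order of the synchronicity at the transition state: the trifluoromethyl member, 0.84; the difluoromethyl member, 0.92, and the hydrogen member, 0.92, and the methyl member, 0.97, about the same. The hydrogen member has a fact of its own here: at the transition state of the hydrogen member, C4-O5 and S9-C7 are about equally far along.

Then the charges at the saddle point, beginning at the atom that bears the varied group. What charge does C4 carry in each member? In rising order of the charge on C4 at the transition state: the hydrogen member, 0.09 e; the trifluoromethyl member, 0.16 e; the difluoromethyl member, 0.19 e; the methyl member, 0.27 e. The atom across from it in the forming ring is O5, the ketone oxygen, and the question is the same there. For the two members with fluorine on the group, the calculation has -0.41 e on O5 at the transition state of the difluoromethyl member and -0.38 e on O5 at the transition state of the trifluoromethyl member. The other two members come with -0.40 e on O5 at the transition state of the hydrogen member and -0.43 e on O5 at the transition state of the methyl member.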